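`[H]/N=[C:2](/[O:6]C)[CH:1](C)[C:9]#N`

Note to self, read the drawing properly: C2 carries the methoxy oxygen O6 and a double bond to an imine nitrogen with one hydrogen on it, and its neighbour C1 carries a methyl group, one hydrogen and the cyano carbon C9: `[H]/N=[C:2](/[O:6]C)[CH:1](C)[C:9]#N>>C[CH:1]=[C:2]=N.C[O:6][C:9]#N`. This step is classed by the bonds that change in it: a carbon-oxygen bond forms, a carbon-carbon bond breaks, a carbon-oxygen bond breaks and a carbon-carbon single bond becomes a double bond; the other members are steps that start from one molecule, taken from two public data sets and computed anew, that share this pattern. Membership goes by the changing bonds and by which of them share an atom, not by what else the molecule bears; the largest member has 10 non-hydrogen atoms.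

The reactant is one open-chain molecule, an imidate with a cyano group on the carbon next to the imidate carbon. O6 bears a methyl group on its other side, and C9 has a triple bond to its nitrogen. O6 and C9 are three bonds apart in the drawing, linked through C2 and C1. At the saddle point, C1, C2, O6 and C9 form a ring of four atoms. O6-C9 forms, C1-C9 breaks, C2-O6 breaks, and C1-C2 rises to a double bond, all in the same step. One molecule gives two. New in the ketenimine is C2 with two double bonds, one to C1 and one to the nitrogen. New in methyl cyanate is an oxygen that links a methyl group to the cyano carbon.

Geometries from B3LYP-D3(BJ)/def2-SVP; on them electronic energies in the gas phase, barriers from the minimum at the reactant end of the path. 92.7 kcal/mol at M06-2X/def2-TZVP, 90.9 kcal/mol at ωB97M-V/def2-TZVP: this step's barrier moves by -1.8 kcal/mol between the two. That move has a median of -2.2 kcal/mol in its class (343 steps computed alike) and runs from -3.1 kcal/mol to -0.5 kcal/mol in eight of ten: this step lies inside that span. For a next step of this class computed alike, add the class's median to its barrier at M06-2X/def2-TZVP and allow 1.7 kcal/mol either way for the barrier at ωB97M-V/def2-TZVP: in the class itself that held for eight of ten or more of the steps. With nothing added this step's barriers at M06-2X/def2-TZVP and at ωB97M-V/def2-TZVP lie 1.8 kcal/mol apart; once the median is added the distance is 0.4 kcal/mol (the sum: 90.5 kcal/mol): within the allowance. This step is itself among the 343 steps counted.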